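The ring of atoms in which the bonds change is read from the reaction as drawn: `C=C[C:5]#[N+:2][O-:9].CO[C@@H](C)[CH:4]=[O:7]>>C=C[C:5]1=[N:2][O:9][C@H:4]([C@H](C)OC)[O:7]1`. As drawn, from left to right, this step is a 1,3-dipolar cycloaddition of a nitrile oxide to a carbonyl group. At the saddle point the reacting atoms form a ring of five atoms, C5, N2, O9, C4 and O7, three of them from one molecule and two from the other.

The nitrile oxide `C=C[C:5]#[N+:2][O-:9]` supplies the chain of C5, N2 and O9. C5 is joined to N2 by a triple bond and carries a vinyl group; N2 bears a formal positive charge and O9 a formal negative charge. The other molecule, `CO[C@@H](C)[CH:4]=[O:7]`, is an aldehyde and supplies C4 and O7, joined by a double bond. C4 carries one hydrogen atom and a side-chain carbon, and that carbon is a stereocentre with a methyl group, a methoxy group and a hydrogen atom on it.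

Two bonds form. C5-O7 joins the carbon end of the nitrile oxide to the carbonyl oxygen, and O9-C4 joins its oxygen end to the carbonyl carbon. O7-C4 drops to a single bond, and C5-N2 is drawn as a double bond on the right-hand side.

The product `C=C[C:5]1=[N:2][O:9][C@H:4]([C@H](C)OC)[O:7]1` holds a new five-membered ring with two oxygen atoms, one nitrogen atom and two carbon atoms. In it C5 bears the vinyl group, O7 and a double bond to N2. O9 bears single bonds to N2 and C4, and both formal charges are gone. C4 bears O7, O9, its hydrogen atom and the side chain, and it is a new stereocentre. The stereocentre of the side chain keeps its arrangement as drawn, and the vinyl double bond and the methoxy group stand as they stood.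

B3LYP-D3(BJ)/def2-SVP, gas phase, for energies, geometries and harmonic frequencies alike; in this class two molecules meet at the saddle point, and both barriers count from the separated molecules. The energy that vibrations keep at absolute zero, the zero-point energy, differs between starting point and saddle point: that difference is added. 7.8 kcal/mol in electronic energy, 9.5 kcal/mol with zero-point energy: a correction of +1.7 kcal/mol. 47 reactions of the class are counted: their median correction is +1.0 kcal/mol, and four of five run from +0.7 kcal/mol to +1.7 kcal/mol. Among these reactions a correction of +1.0 kcal/mol brought the electronic barrier to the one with zero-point energy, within a margin of 0.7 kcal/mol, in at least four cases in five. Here: 8.8 kcal/mol by the sum, 9.5 kcal/mol by the calculation: 0.7 kcal/mol apart, inside the margin.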